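`CO[C:8]1=[C:5](F)[CH2:4][S:3](=O)(=O)[CH2:1]1>>CO[C:8]([C:5](F)=[CH2:4])=[CH2:1].O=[S:3]=O`

`CO[C:8]1=[C:5](c2ccncc2)[CH2:4][S:3](=O)(=O)[CH2:1]1>>CO[C:8]([C:5](c1ccncc1)=[CH2:4])=[CH2:1].O=[S:3]=O`

The two reactions shown share their class: either one, taken from left to right as drawn, is a cheletropic loss of sulfur dioxide from a 3-sulfolene to a diene.

One group separates the two structures: the fluoro member carries a fluorine atom on C5, and the 4-pyridyl member carries a pyridine ring in that position, joined through the ring carbon opposite its nitrogen.

On the left-hand side of each reaction stands a single molecule, a five-membered ring of four carbons and one sulfur, with two oxygens on the sulfur, a methoxy group on one ring carbon and one carbon-carbon double bond in the ring. On the right-hand side stand two molecules: an open-chain diene and sulfur dioxide. Around the ring, S3 is bonded to the methylene carbons C1 and C4, C4 to C5, C5 to C8 by the double bond, and C8, which bears the methoxy group, to C1.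

The bond changes are the same in both reactions. C4-S3 and C1-S3 break, and the sulfur with its two oxygens stands as a separate molecule on the right-hand side. C4-C5 rises to a double bond, C8-C1 rises to a double bond, and C5-C8 drops to a single bond. The diene chain runs C4, C5, C8, C1, with C4 and C1 as its methylene ends.

On the left-hand side the changed group stands on C5, a carbon of the ring double bond and the neighbour of C4, which holds S3. On the right-hand side it stands on C5 as an inner carbon of the diene, between the C4-C5 double bond and the C5-C8 single bond.

Two reaction energies within 1.0 kcal/mol of each other are too close to call; otherwise the more negative one is named as the lower; gas phase and electronic energy are common to the four reaction energies; a reaction energy is, for both members, the difference between the separate, relaxed molecules of the two sides, left-hand side subtracted from right-hand side; the same structures, those optimised at B3LYP-D3(BJ)/def2-SVP, are used at both levels.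

For the reaction energy at B3LYP/def2-SVP the calculation returns -7.0 kcal/mol for the fluoro member and 0.2 kcal/mol for the 4-pyridyl member; the fluoro member's reaction energy is the lower of the two, by 7.2 kcal/mol.

At B3LYP-D3(BJ)/def2-SVP, -0.6 kcal/mol is computed as the reaction energy of the fluoro member, 6.8 kcal/mol as that of the 4-pyridyl member; the two differ by 7.4 kcal/mol, with the fluoro member the lower.

Run the 4-pyridyl member's reaction forwards and the fluoro member's backwards, on paper: the energy of that exchange is the 4-pyridyl member's reaction energy less the fluoro member's.

The fluoro member's reaction energy shifts by +6.4 kcal/mol between B3LYP/def2-SVP and B3LYP-D3(BJ)/def2-SVP; the 4-pyridyl member's shifts by +6.6 kcal/mol; the difference between the two changes by 0.2 kcal/mol, from +7.2 kcal/mol to +7.4 kcal/mol.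

For this class the count runs over 397 pairs, which draw on 293 reactions: 0.3 kcal/mol is the median size of a difference's change, 7.8 kcal/mol that of a reaction energy's shift; in eight pairs out of ten the change is 0.9 kcal/mol or less; a lower member can be named at B3LYP/def2-SVP in 300 pairs: at B3LYP-D3(BJ)/def2-SVP the same member is lower in 284, the other in none, and the call is too close in 16; this pair is part of that count.

Given a further pair from this class, the difference at B3LYP/def2-SVP serves as the estimate at B3LYP-D3(BJ)/def2-SVP, to within 0.9 kcal/mol eight times out of ten; in 284 of the 300 ranked pairs the lower member stays the same; single reaction energies are shifted at least twice as much, 7.8 kcal/mol against 0.3 kcal/mol in the median; agreement between the two settings is counted; the accuracy of either level is a separate matter.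

In this pair the difference changes by 0.2 kcal/mol, within the rule's 0.9 kcal/mol; the fluoro member stays the lower member, at B3LYP/def2-SVP and at B3LYP-D3(BJ)/def2-SVP.

How often such an estimate holds was counted on some computed cases of the class; for further cases it may hold less often.

Oxidised sulfur needs a larger basis than def2-SVP. With the geometries unchanged, a better level, ωB97M-V/def2-TZVP, gives reaction energies of +9.5 kcal/mol for the fluoro member and +14.6 kcal/mol for the 4-pyridyl member. In electronic energy the step for the fluoro member is therefore uphill, not downhill.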